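Notes to self on one rearrangement, drawn as `C[C:4](N)([CH:2]=[CH2:3])[NH2:7]>>C[C:4]1(N)[CH2:3][CH:2]1[NH2:7]`.

The forecaster pictured a concerted shift of the amino group from C4 over to C2, with a single cyclic transition state carrying the whole change. Reading the drawing: C4 carries a methyl group, two amino groups and the vinyl group, and N7 is one of those two amino nitrogens. In the product N7 sits on C2, and C2, C3 and C4 make a three-membered carbon ring. The methyl group and the second amino group stay on C4. C4-C3 forms, N7-C2 forms, C4-N7 breaks, and C2-C3 drops to a single bond. Nothing leaves and nothing comes in.

The forecaster reasoned that the electrons would have to flow around that one cycle, with N7 bridging C4 and C2. It argued that a neutral molecule would have no charge to drive this. The forecaster judged that a carbon ring closing alongside a nitrogen bridge would make a demanding geometry. Help was expected mainly from the second amino group on C4, which should donate into C4 as C4-N7 stretched. The forecaster concluded that the barrier would have to pay for all this with that one help on offer. For the geometry, the amino group on C4 was thought to let C4-N7 loosen early, so that bond should already be stretched at the transition state. The forecaster expected C4-C3 to be still long since the ring would only be starting to close. It inferred that one bond would be partly broken and the other partly formed at matching stages, and that the transition state would sit in the centre.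

Now the energies. The level is ωB97M-V/def2-TZVP//B3LYP-D3(BJ)/def2-SVP in the gas phase and the energies are given in electronic energy, unless something else is named; a barrier is counted from the minimum at the reactant end of the path. The overall change comes with a reaction energy in electronic energy between the minima at the two ends of the path at ωB97M-V/def2-TZVP//B3LYP-D3(BJ)/def2-SVP in the gas phase that comes to 8.0 kcal/mol. For the climb, the calculation has a 75.4 kcal/mol barrier in electronic energy above the minimum at the reactant end of the path at ωB97M-V/def2-TZVP//B3LYP-D3(BJ)/def2-SVP in the gas phase. The blind forecast of 60.0 kcal/mol for the barrier in electronic energy above the minimum at the reactant end of the path at ωB97M-V/def2-TZVP//B3LYP-D3(BJ)/def2-SVP in the gas phase lies 15.4 kcal/mol under the calculated value.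

On to the geometry. The optimised structure has C4-C3 measuring 2.43 Å at the transition state. The forecast of 2.15 Å for C4-C3 is 0.28 Å shorter than the calculated value. The product has C4-C3 measuring 1.52 Å at the product end of the path. The breaking bond starts out with C4-N7 measuring 1.48 Å at the reactant end of the path. In the computed transition state there is C4-N7 measuring 2.29 Å at the transition state. The forecast of 2.00 Å for C4-N7 is 0.29 Å shorter than the calculated value. On the nitrogen side the structure shows N7-C2 measuring 1.75 Å, and the product shows N7-C2 measuring 1.44 Å at the product end of the path. C4-N7 at the transition state, 2.29 Å, is longer than N7-C2, 1.75 Å.

The charges are IAO charges and the bond orders are of Wiberg's kind, in the IAO basis, at B3LYP-D3(BJ)/def2-SVP. C3 carries a charge of -0.30 e on C3 at the reactant end of the path and then a charge of -0.57 e on C3 at the transition state. C2 carries a charge of -0.11 e on C2 at the reactant end of the path and then a charge of -0.01 e on C2 at the transition state. The three bonds on the move show a bond order of 0.10 for C4-C3, a bond order of 0.53 for N7-C2 and a bond order of 0.26 for C4-N7. The drawn double bond stands at a bond order of 1.35 for C2-C3. C4-C3 stands at 10% of its change in bond order, N7-C2 stands at 50% of its change in bond order, and C4-N7 stands at 77% of its change in bond order. The forecast of matching stages does not hold: the breaking of C4-N7 runs ahead of the forming of C4-C3. The three forming and breaking bonds have made 46% of their change in bond order on average. As to the look of the transition state, the blind forecast that the transition state would be central holds: this is a central transition state.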